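`N#C[C:6]#[N+:7][CH-:8][C:2]1=[C:1]([CH3:10])CCC1`

We have two bonds on the board: H10-C10 has to break and H10-C6 has to form, and the whole step as drawn is `N#C[C:6]#[N+:7][CH-:8][C:2]1=[C:1]([CH3:10])CCC1>>N#C/[CH:6]=[N:7]/[CH:8]=[C:2]1/CCC[C:1]1=[CH2:10]`. The step drawn here, read from left to right, is a [1,6] shift of hydrogen from a methyl group, cis to the dipole on the far carbon of the vinyl group, to the nitrile carbon of a C-vinyl nitrile ylide, giving a 2-azatriene.

Let us read the left side atom by atom. The ring has five members, all carbon, and it stays intact in both structures. C1 and C2 are its doubly bonded atoms. C1 carries the methyl carbon C10, and H10 is one of the hydrogens on C10. C2 carries C8, which bears the formal negative charge. C8 is joined to N7, the formally positive nitrogen, and N7 is triply bonded to C6. C6 holds the cyano group. Read along the chain, H10 has to pass from C10 to C6, and the atoms between are C1, C2, C8 and N7.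

Now the right side. The former H10 stands on C6, N7 is doubly bonded to C6, and no formal charge remains. C10-C1 rises to a double bond, C2-C8 rises to a double bond, and C1-C2 drops to a single bond. So both double bonds at the ring now lie outside it, at C1 and at C2.

We take the path slowly, with H10 in view, and two conventions go on the board for that. Unless the sentence names something else, read every energy as electronic energy at B3LYP-D3(BJ)/def2-SVP in the gas phase and every barrier as measured from the minimum at the reactant end of the path. Bond orders are Wiberg bond orders in the IAO basis and charges are IAO charges.

With our eyes on H10, how do C10 and C6 share it on the climb? 50% of the way along the stretch of the path in which the bonds change, the electronic energy at B3LYP-D3(BJ)/def2-SVP in the gas phase lies 13.3 kcal/mol above the minimum at the reactant end of the path; H10-C6 measures 1.49 Å (bond order 0.30), H10-C10 measures 1.24 Å (0.62).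

How high is the pass that H10 has to cross? The climb comes out as a barrier of 13.9 kcal/mol at B3LYP-D3(BJ)/def2-SVP in the gas phase, in electronic energy, above the minimum at the reactant end of the path. Beside it stands a barrier of 16.6 kcal/mol at ωB97M-V/def2-TZVP//B3LYP-D3(BJ)/def2-SVP in the gas phase, in electronic energy, above the minimum at the reactant end of the path.

Where does the transition state lie? 54% of the stretch of the path in which the bonds change lies before the transition state. At the transition state the two forming and breaking bonds stand, on average, at 45% of their change in bond order; under 40% counts as early and over 60% as late, so it is central; the per cent of the stretch measures something else, the place on the way. The path has a single stage.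

Beyond the transition state we turn to H10, C6 and C10 once more. 94% of the way along the stretch of the path in which the bonds change, the electronic energy at B3LYP-D3(BJ)/def2-SVP in the gas phase lies 0.5 kcal/mol above the minimum at the reactant end of the path; H10-C6 measures 1.10 Å (bond order 0.85), H10-C10 measures 1.95 Å (0.05).

The point at 94% of that stretch is not the path's end: its energy stands 12.8 kcal/mol above the minimum at the product end of the path. The step comes with a reaction energy of -12.3 kcal/mol at B3LYP-D3(BJ)/def2-SVP in the gas phase, in electronic energy, between the minima at the two ends of the path. B3LYP-D3(BJ)/def2-SVP puts this step's reaction energy too high: on the same geometries ωB97M-V/def2-TZVP gives -19.5 kcal/mol.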